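Look first at what sits around the reacting atoms. The E-alkene path starts from `[CH2:3]=[CH:4][C@H:2]([O:8][C:5]#[N:7])c1ccccc1F` and the Z-alkene path from `[CH2:3]=[CH:4][C@@H:2]([O:8][C:5]#[N:7])c1ccccc1F`, the same connectivity drawn with opposite configuration at C2. These are mirror images, and either enantiomer can take either path. C2 carries a hydrogen, an ortho-fluorophenyl ring, the oxygen O8 and the vinyl carbon C4. C4 is double-bonded to C3, a methylene end. O8 is bonded to C5, and C5 is triple-bonded to N7, which makes a cyano group on oxygen. You therefore have two three-atom chains joined through O8-C2, with N7 and C3 as their free ends.

What has to change? N7-C3 forms and O8-C2 breaks. C4-C3 drops to a single bond, and C2-C4 rises to a double bond. C5-O8 rises to a double bond, and N7-C5 goes from triple to double. Written with labels, the E-alkene step is `Fc1ccccc1[C@H:2]([CH:4]=[CH2:3])[O:8][C:5]#[N:7]>>Fc1ccccc1/[CH:2]=[CH:4]/[CH2:3][N:7]=[C:5]=[O:8]`.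

Where, then, is the fork? Both paths make and break the same bonds, and each goes by the name of the alkene it leaves between C2 and C4. The E-alkene path leads to `[O:8]=[C:5]=[N:7][CH2:3]/[CH:4]=[CH:2]/c1ccccc1F`, and the Z-alkene path leads to `[O:8]=[C:5]=[N:7][CH2:3]/[CH:4]=[CH:2]\c1ccccc1F`. On both paths the atoms C2, C4, C3, N7, C5 and O8 form a ring of six atoms at the transition state.

What would a forecaster make of this fork? The forecaster pictured that ring as a chair. It reasoned that the E-alkene path would place the aryl group on C2 pseudoequatorial. It reasoned that the Z-alkene path would force that group pseudoaxial near the forming N7-C3 bond. The forecaster thought that the aryl ring and the fluorine would act alike electronically on both paths. The forecaster expected that the E-alkene path would have the lower barrier. It expected that the aryl group on C2 would fix the size of the gap between the two barriers.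

Every energy from here on stands on one convention: the level is ωB97M-V/def2-TZVP//B3LYP-D3(BJ)/def2-SVP in the gas phase and the energies are given in electronic energy, unless something else is named; a barrier is counted from the reactant at its lowest located minimum. On the two barriers, the blind forecast that the E-alkene path would have the lower barrier holds: the barrier in electronic energy above the reactant at its lowest located minimum at ωB97M-V/def2-TZVP//B3LYP-D3(BJ)/def2-SVP in the gas phase on the E-alkene path, 14.9 kcal/mol, is lower than that on the Z-alkene path, 19.4 kcal/mol. The blind forecast of 3.5 kcal/mol for the gap by which the E-alkene path would lie below the other, both barriers taken in electronic energy above the reactant at its lowest located minimum at ωB97M-V/def2-TZVP//B3LYP-D3(BJ)/def2-SVP in the gas phase, came out 1.0 kcal/mol too small, which counts as a hit.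

The E-alkene path is favoured over the Z-alkene path, of the paths computed. Set side by side in the calculation, the barrier in electronic energy above the reactant at its lowest located minimum at ωB97M-V/def2-TZVP//B3LYP-D3(BJ)/def2-SVP in the gas phase of the Z-alkene path lies 4.5 kcal/mol above that of the E-alkene path.

What do the two transition states look like? Before you read off any bond progress, take one definition: the charges are IAO charges and the bond orders are of Wiberg's kind, in the IAO basis, at B3LYP-D3(BJ)/def2-SVP. Where on the way from reactant to product do they stand? The transition state is early in both paths.

Now take the E-alkene path and set its two changing sigma bonds against each other. At the E-alkene transition state, O8-C2 is further along than N7-C3. Do the same for the Z-alkene path. At the Z-alkene transition state, O8-C2 is further along than N7-C3.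

And how do the two paths compare in bond progress and in the charges on the ring atoms? The two paths are about the same in the share of its change in bond order that N7-C3 has made, the share of its change in bond order that O8-C2 has made, the charge on N7, the charge on O8, the charge on C2 and the charge on C3, all at the transition state.

What separates the two sides of each reaction in energy? The reaction energy in electronic energy between the separate, relaxed molecules of the two sides at ωB97M-V/def2-TZVP//B3LYP-D3(BJ)/def2-SVP in the gas phase on the E-alkene path, -28.7 kcal/mol, is lower than that on the Z-alkene path, -27.5 kcal/mol.

The calculation offers a further pair of barriers for you to set beside the first. The barrier in electronic energy above the reactant at its lowest located minimum at B3LYP-D3(BJ)/def2-SVP in the gas phase on the Z-alkene path, 13.4 kcal/mol, is higher than that on the E-alkene path, 9.8 kcal/mol.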